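The groups on and next to the reacting atoms can be read directly from the reaction as drawn, `C/[N+:9]([CH2-:8])=[CH:6]/C#N.C[C:3]#[C:4]C(F)(F)F>>C[N:9]1[CH2:8][C:3](C)=[C:4](C(F)(F)F)[C@H:6]1C#N`. In the first reactant, C8 is a methylene end with two hydrogens and the formal negative charge. Its neighbour N9 carries the formal positive charge and a methyl group. C6, joined to N9 by a double bond, bears one hydrogen and a cyano group. In the second reactant, C3 and C4 are the two carbons of a triple bond: C3 bears a methyl group, and C4 bears a trifluoromethyl group. The two ends of each reactant thus carry different groups, and the drawing specifies which end meets which.

As drawn, from left to right, this step is a 1,3-dipolar cycloaddition of an azomethine ylide to an alkyne.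

Two bonds form in this step. C6-C4 is a new bond between the carbon with the cyano group and the carbon with the trifluoromethyl group. C8-C3 is a new bond between the methylene end and the carbon with the methyl group. The triple bond C4-C3 drops to a double bond, which stands in the product between the carbon with the methyl group and the carbon with the trifluoromethyl group. Nothing is split off: every atom of the two reactants is found in the product.

The product is a five-membered ring that runs from N9 to C8, on to C3 and C4, then to C6 and back to N9. N9 is drawn there with three single bonds, to C8, to C6 and to its methyl group, and it carries no formal charge. C8 keeps its two hydrogens and has no formal charge either. C6 bears its hydrogen and its cyano group and is drawn with a defined configuration. Around the ring, the groups stand in this order: methyl on N9, methyl on C3, trifluoromethyl on C4 and cyano on C6.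

At B3LYP-D3(BJ)/def2-SVP in the gas phase: electronic energies, counted from the complex of the two partners; a bond's progress is the share made of its change in Wiberg bond order between the path's two ends. 9.3 kcal/mol is the barrier, -63.6 kcal/mol the reaction energy. The saddle point in numbers: C6-C4 2.46 Å (bond order 0.19) and C8-C3 2.43 Å (bond order 0.23). At the saddle point the two forming bonds have come 21% of their way on the mean; its class, 123 steps computed alike, has a median of 21%, with eight of ten from 15% to 23%: this step lies inside that span. Up to a reaction energy of -67.2 kcal/mol, their median, these steps make up the more downhill half, with saddle points at a median of 19%; the other half at 22%: in this class the bonds have come less far at the saddle points of the more downhill steps; this step is of the less downhill half. Its class beside two others computed alike, in the order of their median reaction energies; each gives that median and the median of how far the bonds have come at the saddle points: this step's own class, 123 steps: -67.2 kcal/mol, 21%; 68 steps of the kind a [2+2] cycloaddition of two ketenes to a cyclobutane-1,3-dione: -27.8 kcal/mol, 39%; 32 steps of the kind a [2+2] cycloreversion of a cyclobutanone to a ketene and an alkene: +22.7 kcal/mol, 52%. A next step of this step's class has 6 points to allow for around the class's median: eight of ten or more of its steps keep within that; less far the more downhill that next step is.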